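Question: which bonds change in the step `[H]/[N:2]=[C:9](\C)N.C[CH:8](C)[CH2:7]N>>C[C:8](C)=[CH:7]N.C[CH:9](N)[NH2:2]`, and what barrier does the calculation give for it? The class of this step gathers steps that start from two molecules, drawn from a public data set and recomputed at one level, in each of which, as here, a carbon-hydrogen bond forms, a hydrogen-nitrogen bond forms, two carbon-hydrogen bonds break, a carbon-carbon single bond becomes a double bond and a carbon-nitrogen double bond becomes a single bond. For the class it counts which bonds change and which of them share an atom, nothing else in the molecules; no member has more than 9 non-hydrogen atoms. The first molecule is an amidine. Its C9 bears a methyl group and an amino group and is joined by a double bond to N2, which bears one hydrogen. The second molecule is a primary amine with a branched carbon chain. Its C7 is a methylene carbon that bears the amino group, with H7 as one of its two hydrogens. The neighbouring C8 is a tertiary carbon that bears two methyl groups and H8. In the amine, H7-C7 breaks, H8-C8 breaks, and C8-C7 rises to a double bond. In the amidine, C9-H7 forms, N2-H8 forms, and C9-N2 drops to a single bond. At the saddle point the reacting atoms C9, H7, C7, C8, H8 and N2 form a ring of six atoms. One product is an enamine, with a new carbon-carbon double bond between C8 and C7, where C7 now bears the amino group and one hydrogen. The other is a geminal diamine: C9 now bears the former H7 and two nitrogens, and N2 bears two hydrogens, the former H8 among them. One level throughout, B3LYP-D3(BJ)/def2-SVP, gas phase, geometries and harmonic frequencies included; in this class two molecules meet at the saddle point; each barrier is taken from the separated molecules. To the electronic barrier is added the change in zero-point energy, the energy that a molecule's vibrations keep even at absolute zero. This step's barrier: 47.9 kcal/mol in electronic energy, 44.6 kcal/mol with zero-point energy; the correction is -3.3 kcal/mol. Four in five of 43 counted steps of the class show a correction from -3.8 kcal/mol to -2.5 kcal/mol, median -3.1 kcal/mol; this step's correction lies inside that range. To estimate a further step of this class, take 3.1 kcal/mol off its electronic barrier and expect to be within 0.7 kcal/mol, as for at least four in five counted steps. On this step the rule predicts 44.8 kcal/mol, the calculation finds 44.6 kcal/mol, 0.2 kcal/mol away, inside the margin. This step's electronic barrier is better taken from ωB97M-V/def2-TZVP, which on the same geometries gives 60.4 kcal/mol.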